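Which bonds have to be made and broken to get from this structure to its two products, `C[N+:2](C)(C)[N-:6][C:1](=[O:3])[c:9]1cccc(Br)c1>>C[N:2](C)C.Brc1ccc[c:9]([N:6]=[C:1]=[O:3])c1`?

C9-N6 forms, while C9-C1 and N6-N2 break. As drawn, from left to right, this step is a Curtius-type rearrangement of an N-acyl aminimide, the carbon group passing from the acyl carbon to nitrogen as the tertiary amine leaves.

Let us take the reactant atom by atom. N2 carries three methyl groups and a positive formal charge, and its fourth bond runs to N6. N6 carries a negative formal charge and no hydrogen, and its other bond runs to the acyl carbon C1. C1 has a double bond to O3 and a single bond to C9, a carbon of a benzene ring. That ring holds a bromine at the position meta to C9. On the product side stand two molecules, and neither carries a formal charge. One is trimethylamine, built around N2. The other is an aryl isocyanate with the bromine-bearing ring on N6, and in it C1-N6 rises to a double bond.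

Barriers are heights above the reactant at its lowest located minimum; the structures are the gas-phase ones throughout, and a solvent model is laid on them in single-point calculations; every barrier here is an electronic energy at B3LYP-D3(BJ)/def2-SVP. In the gas phase this step's barrier is 36.2 kcal/mol; in a conductor-like polarizable continuum model of acetonitrile it is 40.6 kcal/mol; that makes a shift of +4.4 kcal/mol. Across the 33 steps counted in this class, the median shift of the barrier is +5.1 kcal/mol; eight of ten lie between +4.3 kcal/mol and +6.0 kcal/mol; this step is one of the counted; it lies within that span. Should a further step of the class come up, to get the barrier in the conductor-like model of acetonitrile, add 5.1 kcal/mol to the one in the gas phase, plus or minus 0.9 kcal/mol, the span's greatest distance from the median; what the margin covers is the shift's spread among the counted steps, not a model's error. Carried out on this step, the rule gives 36.2 kcal/mol plus 5.1 kcal/mol, that is 41.3 kcal/mol, while the conductor-like model of acetonitrile gives 40.6 kcal/mol, so that 0.7 kcal/mol lies between the two, inside the margin; had nothing been added, 4.4 kcal/mol would lie between the two.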